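`Fc1ccc([C:9]#[N+:5][O-:8])cc1.C[C:6]#[C:3]C=O`

Start with the ring of five atoms in which the bonds change: C9, N5 and O8 come from one molecule, C3 and C6 from the other. Here is the step as drawn: `Fc1ccc([C:9]#[N+:5][O-:8])cc1.C[C:6]#[C:3]C=O>>C[c:6]1[o:8][n:5][c:9](-c2ccc(F)cc2)[c:3]1C=O`. The step drawn here, read from left to right, is a 1,3-dipolar cycloaddition of a nitrile oxide to an alkyne.

What are the two molecules on the left? The one that brings three of the ring atoms, in a row, is the nitrile oxide `[O-:8][N+:5]#[C:9]c1ccc(F)cc1`: C9 is triply bonded to N5, N5 carries a formal positive charge, and O8 carries a formal negative charge. The other is the alkyne `C[C:6]#[C:3]C=O`, with its triple bond between C3 and C6. And on the right? You find one molecule, the isoxazole `Cc1onc(-c2ccc(F)cc2)c1C=O`, and its five ring atoms are the five you started from.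

What sits at the reacting atoms? C9 bears a para-fluorophenyl group, C3 a formyl group and C6 a methyl group.

Which bonds are new? C9-C3 forms between the carbon with the aryl group and the carbon with the formyl group. O8-C6 forms between the oxygen and the carbon with the methyl group, and that closes the ring. Which bonds are gone? None breaks: you count two bonds formed and no pair of atoms parted. What about the two triple bonds, then? C9-N5 and C3-C6 are triple on the left and no longer triple on the right, where each stands as a bond of the isoxazole ring. The formal charges on N5 and O8 are gone as well.

Throughout this class two molecules become one; geometries, harmonic frequencies and energies are all computed at B3LYP-D3(BJ)/def2-SVP in the gas phase; a reaction energy here is the product side's energy less the reactant side's, taken between the separate, relaxed molecules of the two sides. This step's reaction energy: -84.4 kcal/mol in electronic energy, -79.7 kcal/mol with zero-point energy; the correction is +4.7 kcal/mol. The correction is a change in zero-point energy, the energy that every vibration keeps even at absolute zero: where two molecules join, part of their translation and rotation turns into new vibrations, which add to the product side's zero-point energy. For the 22,029 computed steps of whatever class in which two molecules become one, the largest with 28 non-hydrogen atoms, the median correction is +4.5 kcal/mol, four in five from +3.4 kcal/mol to +5.6 kcal/mol; a step of an unknown class can go by this: add 4.5 kcal/mol to its electronic reaction energy, give or take 1.1 kcal/mol. That margin comes from the classes counted, most of them cycloadditions, and holds less often outside them. Counting this class alone, 231 steps give a median correction of +4.7 kcal/mol, four in five between +3.9 kcal/mol and +5.1 kcal/mol; the step told here stands inside that range. The finer rule puts the reaction energy with zero-point energy of a further step of the class at its electronic reaction energy plus 4.7 kcal/mol, margin 0.8 kcal/mol, that range's farthest reach from its median; neither margin says how accurate a reaction energy is at this level: each measures the spread of the correction. The coarser rule, worked on this step, gives -79.9 kcal/mol where the calculation has -79.7 kcal/mol: 0.2 kcal/mol apart, inside the coarser rule's margin of 1.1 kcal/mol. The class's rule on this step: -84.4 kcal/mol plus 4.7 kcal/mol gives -79.7 kcal/mol, which is the computed value to the tenth; here the class's rule comes nearer.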